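Question: given `C[C@:1]1([CH:8]=O)[CH:4]=[CH:5][CH:9]=[C:2]1C1CC1>>C[C:1]1=[C:2](C2CC2)[CH:9]=[CH:5][C@@H:4]1[CH:8]=O`, with C8-C4 to be made and C8-C1 to be broken, which further bonds change, and what does each reacting atom bear on either side of the arrow?

The step drawn here, read from left to right, is a [1,5]-sigmatropic shift of an acyl group around a cyclopentadiene ring.

The reactant is built on a ring of five carbons, running C1, C4, C5, C9, C2 and closing from C2 back to C1. C1 is the one saturated ring carbon. It has four bonds to carbon: to its ring neighbours C4 and C2, to a methyl group and to C8. C8 is the carbon of a formyl group, and it bears one hydrogen and a double bond to oxygen. The two ring double bonds are drawn between C4 and C5 and between C9 and C2. C4, C5 and C9 each bear one hydrogen. C2 bears a cyclopropyl group, and none of the bonds of that three-membered ring is among those that change.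

Six bonds change in this step. C8-C4 forms and C8-C1 breaks. The other four keep their atoms and change in order. C1-C2 rises to a double bond. C5-C9 rises to a double bond. C4-C5 drops to a single bond. C9-C2 drops to a single bond.

The product has the same five-membered ring, with its double bonds now at C1-C2 and C5-C9. C4 is now the saturated ring carbon, and it bears one hydrogen and the formyl group. C1 is now an alkene carbon that bears the methyl group, and C2 is its alkene partner with the cyclopropyl group. The structures carry a drawn configuration at C1 in the reactant and at C4 in the product.

Counted from the reactant at its lowest located minimum; in this class one molecule passes through the saddle point; all at B3LYP-D3(BJ)/def2-SVP in the gas phase, the geometries and harmonic frequencies too. The energy that vibrations keep at absolute zero, the zero-point energy, differs between starting point and saddle point: that difference is added. This reaction's barrier: 14.4 kcal/mol in electronic energy, 13.5 kcal/mol with zero-point energy; the correction is -0.9 kcal/mol. 145 reactions of the class are counted: their median correction is -1.0 kcal/mol, and four of five run from -1.5 kcal/mol to -0.8 kcal/mol. For a further reaction of the class: its electronic barrier less 1.0 kcal/mol, margin 0.5 kcal/mol: enough in at least four of five counted reactions. For this reaction the median correction gives 13.4 kcal/mol, the computed barrier 13.5 kcal/mol: a gap of 0.1 kcal/mol, inside the margin.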